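`C[CH:8]=[N+:4]=[N-:7].FC(F)(F)[C:6]#[N:2]`

The question is this: when one diazo reactant closes a ring with four different nitriles, what changes from member to member along with the barrier?

The one position that varies is the group on C6, the nitrile carbon, and four groups are tried there: trifluoromethyl, propyl, 1,3-dioxolan-2-yl and methoxymethyl. The reactant that stays the same in all four members is `CC=[N+]=[N-]`. The nitriles are `N#CC(F)(F)F`, `CCCC#N`, `N#CC1OCCO1` and `COCC#N`.

Drawn with labels on the reacting atoms, the trifluoromethyl member is `C[CH:8]=[N+:4]=[N-:7].FC(F)(F)[C:6]#[N:2]>>C[C@H:8]1[N:4]=[N:7][N:2]=[C:6]1C(F)(F)F`, and the propyl member is `C[CH:8]=[N+:4]=[N-:7].CCC[C:6]#[N:2]>>CCC[C:6]1=[N:2][N:7]=[N:4][C@@H:8]1C`. The labels C8, N4, N7, C6 and N2 stand for the same atoms in all four members. C8 is the carbon of the diazo unit and carries a methyl group and a hydrogen. N4 is the central nitrogen of that unit, with a formal positive charge, and N7 is its terminal nitrogen, with a formal negative charge. C6 and N2 are the two atoms of the cyano group.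

Two bonds form in every member: C8-C6 and N7-N2. As drawn, no bond breaks. C8-N4 drops to a single bond. C6-N2 is drawn as a triple bond in the nitrile and as a double bond in the product. The drawn product carries no formal charges, and its ring runs C8, N4, N7, N2, C6 and back to C8. At the transition state of every member the reacting atoms form a ring of five atoms. Ring size and the atoms that take up the new bonds are therefore shared by the whole series, and they give no way of dividing it.

The difference sits on a reacting atom. Each group is joined through one of its carbons directly to C6, which is one end of the new bond C8-C6. That attached carbon stands two bonds from N2. In the product the group stays on the ring at C6, next to C8 with its methyl group. None of the atoms of the group is a reacting atom.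

What separates the groups as drawn is what the attached carbon carries. In the trifluoromethyl group it carries three fluorine atoms. In the 1,3-dioxolan-2-yl group it carries a hydrogen and two oxygen atoms, and these oxygens close a ring of five atoms with two methylene carbons. In the methoxymethyl group it carries two hydrogens and one oxygen atom, which bears a methyl group. In the propyl group it carries two hydrogens and an ethyl chain. The members thus fall into two sets: trifluoromethyl, 1,3-dioxolan-2-yl and methoxymethyl have fluorine or oxygen on the attached carbon, and propyl has neither.

Four things are open. How high is each barrier? Does the reaction energy go along with it? How far have the two new bonds come at the transition state? How evenly do they change?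

The level is ωB97M-V/def2-TZVP//B3LYP-D3(BJ)/def2-SVP in the gas phase and the energies are given in electronic energy, unless something else is named; a barrier is counted from the separated molecules. The climb to the transition state comes out, in rising order of the barrier in electronic energy above the separated molecules at ωB97M-V/def2-TZVP//B3LYP-D3(BJ)/def2-SVP in the gas phase: the trifluoromethyl member, 8.2 kcal/mol; the 1,3-dioxolan-2-yl member, 14.5 kcal/mol, and the methoxymethyl member, 15.4 kcal/mol, about the same; the propyl member, 20.8 kcal/mol. The spread over the series amounts to a range of 12.6 kcal/mol between the lowest and the highest value of the barrier in electronic energy above the separated molecules at ωB97M-V/def2-TZVP//B3LYP-D3(BJ)/def2-SVP in the gas phase in the series. Beside it stands a range of 12.7 kcal/mol between the lowest and the highest value of the barrier in electronic energy above the separated molecules at B3LYP-D3(BJ)/def2-SVP in the gas phase in the series.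

Now one other quantity, the reaction energy. Across the series the calculation arranges it, in rising order of the reaction energy in electronic energy between the separate, relaxed molecules of the two sides at ωB97M-V/def2-TZVP//B3LYP-D3(BJ)/def2-SVP in the gas phase: the trifluoromethyl member, -25.6 kcal/mol; the 1,3-dioxolan-2-yl member, -20.2 kcal/mol, and the methoxymethyl member, -19.6 kcal/mol, about the same; the propyl member, -16.3 kcal/mol. Does the reaction energy go along with the barrier here?

Among the four members, in every pair that differs in both, the lower barrier in electronic energy above the separated molecules at ωB97M-V/def2-TZVP//B3LYP-D3(BJ)/def2-SVP in the gas phase goes with the lower reaction energy between the separate, relaxed molecules of the two sides.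

The next question concerns how far the two new bonds have come at the transition state. By bond order is meant the Wiberg bond order in the IAO basis, at B3LYP-D3(BJ)/def2-SVP.

Taking the two new bonds one at a time, C8-C6 stands at 40% of its change in bond order at the transition state of the trifluoromethyl member, and N7-N2 stands at 21% of its change in bond order. For the propyl chain, C8-C6 stands at 43% of its change in bond order at the transition state of the propyl member, and N7-N2 stands at 26% of its change in bond order. The two groups with oxygen on the attached carbon come next. Here C8-C6 stands at 42% of its change in bond order at the transition state of the 1,3-dioxolan-2-yl member, and N7-N2 stands at 24% of its change in bond order. Likewise C8-C6 stands at 42% of its change in bond order at the transition state of the methoxymethyl member, and N7-N2 stands at 25% of its change in bond order.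

What do the two bonds give as a mean? The calculation has it that on average the two forming bonds stand at 31% of their change in bond order at the transition state of the trifluoromethyl member, and that on average the two forming bonds stand at 34% of their change in bond order at the transition state of the propyl member. For the two oxygen-bearing groups, on average the two forming bonds stand at 33% of their change in bond order at the transition state of the 1,3-dioxolan-2-yl member, and on average the two forming bonds stand at 33% of their change in bond order at the transition state of the methoxymethyl member.

How evenly do the bonds change? The optimised structures give a synchronicity of 0.70 at the transition state of the trifluoromethyl member and a synchronicity of 0.75 at the transition state of the propyl member. The two oxygen-bearing groups come with a synchronicity of 0.72 at the transition state of the 1,3-dioxolan-2-yl member and a synchronicity of 0.73 at the transition state of the methoxymethyl member.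

As for the place of the saddle point on the path, the transition state is early in all four members.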